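`C[n:4]1[n:5][n:9][c:2](-c2ccc(-c3ncco3)cc2)[n:3]1`

What becomes of the bonds C2-N9 and N4-N5 in the step `C[n:4]1[n:5][n:9][c:2](-c2ccc(-c3ncco3)cc2)[n:3]1>>C[N-:4][N+:3]#[C:2]c1ccc(-c2ncco2)cc1.[N:5]#[N:9]`, and what does its barrier come to? As drawn, from left to right, this step is a loss of dinitrogen from a 2,5-disubstituted tetrazole to a nitrile imine. The bonds to be broken are C2-N9 and N4-N5, and the list of changes holds no bond between atoms that are unbonded in the reactant. Both of these bonds lie in one five-membered ring, drawn with four nitrogen atoms and one carbon atom, which runs N4, N5, N9, C2, N3 and back to N4. C2-N9 joins the ring carbon to N9, and N4-N5 joins N5 to the nitrogen that bears the methyl group. Cutting the ring at these two places leaves two fragments: one holds N5 and N9, and the other is the chain C2, N3, N4. N4 carries the only substituent on a ring nitrogen, while N3, N5 and N9 carry none. C2 carries a benzene ring, and at its para position this ring bears an oxazole ring, linked through the oxazole carbon that lies between its nitrogen and its oxygen. Both of these outer rings are drawn alike on the two sides of the reaction, and the reactant is drawn without formal charges. New in the products are a triple bond at C2-N3 and a triple bond at N5-N9, the latter in free dinitrogen; N4 now bears a negative formal charge beside its methyl group, and N3 bears a positive formal charge. Both barriers are electronic energies in the gas phase, counted from the reactant at its lowest located minimum, on geometries from B3LYP-D3(BJ)/def2-SVP. Between B3LYP-D3(BJ)/def2-SVP and B3LYP-D3(BJ)/def2-TZVP this step's barrier moves by -3.7 kcal/mol: from 44.0 kcal/mol to 40.3 kcal/mol. The 171 steps of its class computed alike show -3.5 kcal/mol in the median for that change, eight of ten between -3.8 kcal/mol and -3.1 kcal/mol: this step lies inside that span. In eight of ten or more of these steps the class's median, added to the barrier at B3LYP-D3(BJ)/def2-SVP, gave the barrier at B3LYP-D3(BJ)/def2-TZVP to within 0.4 kcal/mol: on a next step of the class computed alike allow for that much. This step's own sum, 40.5 kcal/mol, misses its barrier at B3LYP-D3(BJ)/def2-TZVP by 0.2 kcal/mol: within the allowance; without the median added the miss is 3.7 kcal/mol; this step is itself among the 171 steps counted.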